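Step for these notes: `CC(C)(c1cccc(F)c1)[C:4]#[CH:8].C[B:3](Cl)[Cl:7]>>CC(C)(c1cccc(F)c1)/[C:4](=[CH:8]/[B:3](C)Cl)[Cl:7]`. On the alkyne side, C8 is the terminal carbon and carries one hydrogen, while C4 carries a quaternary carbon with two methyl groups and a phenyl ring that has fluorine in the meta position. On the boron side, B3 carries a methyl group and two chlorines, one of them Cl7. In the product, B3 sits on C8 and still has its methyl group and the other chlorine, and Cl7 sits on C4. Reading across the arrow, C8-B3 is a new bond, C4-Cl7 is a new bond and B3-Cl7 breaks, so two bonds form and one breaks in the same step. The link between C4 and C8 is drawn triple on the left and double on the right, and C8 keeps its hydrogen.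

The step drawn here, read from left to right, is a haloboration of an alkyne, boron and the halogen adding to one side over four centres.

The saddle point and the minima on both sides were optimised at B3LYP-D3(BJ)/def2-SVP in gas phase, and the other two levels are single points on those structures. How high is the barrier at the level of the structures themselves? What do the other two levels give for this saddle point? And what reaction energy comes with each level?

Unless something else is named, an energy here is an electronic energy at B3LYP-D3(BJ)/def2-SVP in the gas phase and a barrier is counted from the separated molecules. The calculation finds an 8.2 kcal/mol barrier in electronic energy above the separated molecules at B3LYP-D3(BJ)/def2-SVP in the gas phase. Next by name comes an 11.9 kcal/mol barrier in electronic energy above the separated molecules at B3LYP-D3(BJ)/def2-TZVP//B3LYP-D3(BJ)/def2-SVP in the gas phase. The remaining level gives a 12.4 kcal/mol barrier in electronic energy above the separated molecules at ωB97M-V/def2-TZVP//B3LYP-D3(BJ)/def2-SVP in the gas phase.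

Now the two ends of the step, with `CB(Cl)/C=C(\Cl)C(C)(C)c1cccc(F)c1` on the product side. The geometry's own level has a reaction energy of -21.8 kcal/mol in electronic energy between the separate, relaxed molecules of the two sides at B3LYP-D3(BJ)/def2-SVP in the gas phase. Next in that order stands a reaction energy of -17.8 kcal/mol in electronic energy between the separate, relaxed molecules of the two sides at B3LYP-D3(BJ)/def2-TZVP//B3LYP-D3(BJ)/def2-SVP in the gas phase. The remaining level has a reaction energy of -17.6 kcal/mol in electronic energy between the separate, relaxed molecules of the two sides at ωB97M-V/def2-TZVP//B3LYP-D3(BJ)/def2-SVP in the gas phase.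

Last come the shifts in the barrier against the geometry's own level, in the same order. Going from B3LYP-D3(BJ)/def2-SVP to B3LYP-D3(BJ)/def2-TZVP//B3LYP-D3(BJ)/def2-SVP, in electronic energy in the gas phase, raises the barrier, counted from the separated molecules, by 3.7 kcal/mol. For the remaining level, going from B3LYP-D3(BJ)/def2-SVP to ωB97M-V/def2-TZVP//B3LYP-D3(BJ)/def2-SVP, in electronic energy in the gas phase, raises the barrier, counted from the separated molecules, by 4.2 kcal/mol.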